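`C[C:2]1(C)[CH:3]=[C:6](C2CC2)[CH:1]=[CH:4][S:8]1`

Two methyl groups sit on C2, the ring carbon bonded to S8, and a cyclopropyl group sits on C6 in `C[C:2]1(C)[CH:3]=[C:6](C2CC2)[CH:1]=[CH:4][S:8]1>>C[C:2](C)=[CH:3]/[C:6](C1CC1)=[CH:1]\[CH:4]=[S:8]`. C3 carries one hydrogen and stands next to C2. C1 and C4 carry one hydrogen each, and C4 is the other ring neighbour of S8.

The step drawn here, read from left to right, is a six-electron ring opening of a 2H-thiopyran, in which the bond from sulfur to the saturated ring carbon breaks, to an open-chain thiocarbonyl compound with a cis middle double bond.

I read the bonds off the two sides. S8-C2 breaks. S8-C4, C2-C3 and C6-C1 each rise to a double bond. C3-C6 and C1-C4 each drop to a single bond.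

What would the structures alone suggest? The forecaster reasoned that the thiocarbonyl group would be a weak double bond. It expected the open chain to lose the cyclic conjugation of the ring, a mistaken premise, since C2 is saturated and the ring has no cyclic conjugation to lose. The forecaster argued that the two methyl groups on C2 would help the product through a well stabilized C2-C3 double bond. It judged that the cyclopropyl group should be nearly neutral. On balance the forecaster expected the opening to be uphill. The forecaster reasoned that the sulfur lone pairs would soften the stretched sulfur-carbon bond. It expected the barrier to stand somewhat above the reaction energy. It thought the methyl groups would lower the barrier a little by stabilizing alkene character at C2.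

Now I need an energy. I set the terms first: the setting, unless another is named: electronic energy, ωB97M-V/def2-TZVP//B3LYP-D3(BJ)/def2-SVP, the gas phase, with a barrier measured from the reactant at its lowest located minimum. The climb comes to a barrier of 29.6 kcal/mol in electronic energy above the reactant at its lowest located minimum at ωB97M-V/def2-TZVP//B3LYP-D3(BJ)/def2-SVP in the gas phase. The blind forecast of 27.0 kcal/mol for the barrier in electronic energy above the reactant at its lowest located minimum at ωB97M-V/def2-TZVP//B3LYP-D3(BJ)/def2-SVP in the gas phase lies 2.6 kcal/mol under the calculated value.

Next I take the kinds of energy in turn. Zero-point energy is the vibrational energy a molecule keeps even at absolute zero. With that term I get a barrier of 28.3 kcal/mol in electronic energy with zero-point energy above the reactant at its lowest located minimum at ωB97M-V/def2-TZVP//B3LYP-D3(BJ)/def2-SVP in the gas phase. Enthalpy gives a barrier of 28.4 kcal/mol in enthalpy above the reactant at its lowest located minimum at ωB97M-V/def2-TZVP//B3LYP-D3(BJ)/def2-SVP in the gas phase. Free energy gives a barrier of 27.9 kcal/mol in free energy (harmonic, 1 atm) above the reactant at its lowest located minimum at ωB97M-V/def2-TZVP//B3LYP-D3(BJ)/def2-SVP in the gas phase. Moving to the other standard state, I read a barrier of 27.9 kcal/mol in free energy (harmonic, 1 M) above the reactant at its lowest located minimum at ωB97M-V/def2-TZVP//B3LYP-D3(BJ)/def2-SVP in the gas phase. The Grimme treatment of low modes brings a barrier of 28.0 kcal/mol in free energy (low modes after Grimme, 1 atm) above the reactant at its lowest located minimum at ωB97M-V/def2-TZVP//B3LYP-D3(BJ)/def2-SVP in the gas phase. With that treatment and the other standard state I have a barrier of 28.0 kcal/mol in free energy (low modes after Grimme, 1 M) above the reactant at its lowest located minimum at ωB97M-V/def2-TZVP//B3LYP-D3(BJ)/def2-SVP in the gas phase.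

Now the level, on the same geometries. The barrier in electronic energy above the reactant at its lowest located minimum in the gas phase, always with the saddle point and the minima on both sides as optimised at B3LYP-D3(BJ)/def2-SVP, comes to 21.2 kcal/mol at B3LYP-D3(BJ)/def2-SVP, 20.3 kcal/mol at B3LYP/6-31G(d), 20.3 kcal/mol at B3LYP-D3(BJ)/6-31G(d) and 29.6 kcal/mol at ωB97M-V/def2-TZVP. As a first check, going from B3LYP-D3(BJ)/def2-SVP to B3LYP/6-31G(d)//B3LYP-D3(BJ)/def2-SVP, in electronic energy in the gas phase, moves the barrier, counted from the reactant at its lowest located minimum, by 0.9 kcal/mol: the two values count as about the same. As a second check, going from B3LYP-D3(BJ)/def2-SVP to B3LYP-D3(BJ)/6-31G(d)//B3LYP-D3(BJ)/def2-SVP, in electronic energy in the gas phase, moves the barrier, counted from the reactant at its lowest located minimum, by 0.9 kcal/mol: the two values count as about the same.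

Solvent comes last. The barrier, counted from the reactant at its lowest located minimum, moves by 0.5 kcal/mol on the way from the gas phase into a conductor-like polarizable continuum model of toluene, at B3LYP-D3(BJ)/def2-SVP, in electronic energy: the two values count as about the same. Next, the barrier, counted from the reactant at its lowest located minimum, moves by 0.6 kcal/mol on the way from the gas phase into the SMD (solvation model based on density) continuum model of toluene, at B3LYP-D3(BJ)/def2-SVP, in electronic energy: the two values count as about the same.

Now I go to the far end of the step. The path has a reaction energy that comes to 21.3 kcal/mol in electronic energy between the minima at the two ends of the path at ωB97M-V/def2-TZVP//B3LYP-D3(BJ)/def2-SVP in the gas phase. I also note a reaction energy that comes to 15.5 kcal/mol in electronic energy between the minima at the two ends of the path at B3LYP-D3(BJ)/def2-SVP in the gas phase. The step shows a reaction energy that comes to 17.6 kcal/mol in electronic energy between the reactant and the product, each at its lowest located minimum at ωB97M-V/def2-TZVP//B3LYP-D3(BJ)/def2-SVP in the gas phase. The blind forecast of 9.0 kcal/mol for the reaction energy in electronic energy between the reactant and the product, each at its lowest located minimum at ωB97M-V/def2-TZVP//B3LYP-D3(BJ)/def2-SVP in the gas phase lies 8.6 kcal/mol under the calculated value.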